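`C[C-:1](C)/[NH+:7]=[N:2]\[CH2:3][CH3:6]`

The forecaster reasoned that this step is a methyl group handed over within one molecule. To the forecaster the carbon C1 with its negative formal charge was the attacking centre and the methyl carbon C6 was the centre under attack. It reasoned that the electron pair of the breaking bond would stay on C3 and would fold into a double bond to N2. The forecaster thought that the formal charges would cancel in a neutral product, so the step should release a good deal of energy.

The drawn structures can be set side by side. The reactant is `C[C-:1](C)/[NH+:7]=[N:2]\[CH2:3][CH3:6]`, with a negative formal charge on C1 and a positive one on N7. The product is `C[C:1](C)([NH:7][N:2]=[CH2:3])[CH3:6]`, which carries no formal charge. Between the two pictures C1-C6 forms and C6-C3 breaks, while C3-N2 rises to a double bond and N7-N2 drops to a single bond. The reacting atoms C1, N7, N2, C3 and C6 make a ring of five atoms at the saddle point.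

On the height of the barrier the forecaster argued from that small ring. It reasoned that the methyl group could not line up straight between the two carbons inside a ring of five atoms. The forecaster held that a methyl group should be harder to shift than a proton or a hydride, so it expected a real price in energy even with a strong driving force. On the look of the saddle point, the forecaster reasoned that cancelling charges and a much more stable product should put the transition state early. It expected the breaking bond to be only somewhat stretched and expected the new bond to be still long.

Now the geometry. At the saddle point the calculation gives 2.33 Å for C1-C6 and 2.16 Å for C6-C3 at the transition state. For what follows, by bond order is meant the Wiberg bond order in the IAO basis, by charge the IAO charge, at B3LYP-D3(BJ)/def2-SVP on the data set's geometries. The calculation gives C1-C6 with a bond order of 0.41 at the transition state and C6-C3 with a bond order of 0.48. On how much of its change each bond shows: C1-C6 stands at 40% of its change in bond order, and C6-C3 stands at 53% of its change in bond order. For the pair, on average the two forming and breaking bonds stand at 47% of their change in bond order. The two flanking bonds in the ring come out as C1-N7 with a bond order of 1.26 and C3-N2 with a bond order of 1.49. The methyl carbon carries a charge of -0.49 e on C6 according to the calculation.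

Next the energies, and a word on their convention: the level is B3LYP-D3/TZVP in the gas phase and the energies are given in electronic energy, unless something else is named; a barrier is counted from the reactant as the data set optimised it on its own. The energies are the RGD1 data set's own, at B3LYP-D3/TZVP; the set assigned the saddle point to this reaction with a trained classifier and reports no path followed from it at a DFT level; bond orders and charges are ours, at B3LYP-D3(BJ)/def2-SVP on the data set's geometries. For the climb the calculation gives a barrier of 47.1 kcal/mol in electronic energy at B3LYP-D3/TZVP in the gas phase (above the reactant as the data set optimised it on its own). For the balance between the two sides it gives a reaction energy of -24.1 kcal/mol in electronic energy at B3LYP-D3/TZVP in the gas phase (between the molecules of the two sides, each as the data set optimised it on its own). For the way back it gives a reverse barrier of 71.1 kcal/mol in electronic energy at B3LYP-D3/TZVP in the gas phase (above the product as the data set optimised it on its own).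

That leaves the guesses, one at a time. On the climb: the blind forecast of 33.0 kcal/mol for the barrier in electronic energy at B3LYP-D3/TZVP in the gas phase (above the reactant as the data set optimised it on its own) came out 14.1 kcal/mol too low. On the place of the saddle point: the blind forecast that the transition state would be early does not hold: the transition state is central. On the forming bond: the blind forecast of 2.30 Å for C1-C6 at the transition state came out 0.03 Å too short, which counts as a hit. On the breaking bond: the forecast of 2.05 Å for C6-C3 came out 0.11 Å too short, which counts as a hit.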